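How does this allyl ether rearrange, and how far does its barrier depend on the kind of calculation?

Start with the groups at the reacting atoms in the step as drawn, `Brc1ccc(/[CH:2]=[CH:5]\[O:6][CH2:3][CH:8]=[CH2:7])cc1>>Brc1ccc([C@H:2]([CH2:7][CH:8]=[CH2:3])[CH:5]=[O:6])cc1`. As drawn, from left to right, this step is a Claisen-type [3,3]-sigmatropic rearrangement of an allyl vinyl or allyl aryl ether, sulfide or amine.

The reactant is an ether, and O6 has a different carbon chain on each side. On the vinyl side, O6 sits on C5, which bears one hydrogen and is double-bonded to C2. C2 bears one hydrogen and a benzene ring, and that ring carries a bromine para to C2. The double bond between C2 and C5 is drawn with the ring and O6 on the same side. On the allyl side, O6 sits on the methylene carbon C3. C3 is bonded to C8, which bears one hydrogen and is double-bonded to the terminal methylene carbon C7. The allyl chain carries no substituent.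

Now the bonds. C2-C7 forms, a new carbon-carbon bond between the far ends of the two chains. O6-C3 breaks, and the ether linkage is lost. C5-O6 rises to a double bond, and C3-C8 rises to a double bond. C2-C5 drops to a single bond, and C8-C7 drops to a single bond. At the saddle point the six reacting atoms form a ring, and its shape is a boat.

The product, `[CH2:3]=[CH:8][CH2:7][C@H:2]([CH:5]=[O:6])c1ccc(Br)cc1`, has an aldehyde group at C5 and a terminal double bond at C3. C2 now bears the ring, C5, C7 and one hydrogen, and it is drawn as a stereocentre of one configuration.

Geometries from B3LYP-D3(BJ)/def2-SVP; on them electronic energies in the gas phase, barriers from the reactant at its lowest located minimum. At B3LYP-D3(BJ)/def2-SVP this step's barrier is 28.4 kcal/mol, at B3LYP-D3(BJ)/def2-TZVP 26.9 kcal/mol: a move by -1.5 kcal/mol. The 2,091 steps of its class computed alike show -1.3 kcal/mol in the median for that change, eight of ten between -2.2 kcal/mol and -0.1 kcal/mol: this step lies inside that span. In eight of ten or more of these steps the class's median, added to the barrier at B3LYP-D3(BJ)/def2-SVP, gave the barrier at B3LYP-D3(BJ)/def2-TZVP to within 1.2 kcal/mol: on a next step of the class computed alike allow for that much. For this step the sum is 27.1 kcal/mol and the barrier at B3LYP-D3(BJ)/def2-TZVP 26.9 kcal/mol: 0.2 kcal/mol apart, within the allowance. B3LYP-D3(BJ)/def2-TZVP puts this step's barrier too low: on the same geometries ωB97M-V/def2-TZVP gives 35.6 kcal/mol.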